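Let us start with what you can read straight off this drawing: `C[Si](C)(C)[C@@H:7]1[C:3](=O)[CH:8]=[C:9]1C(F)(F)F>>C[Si](C)(C)/[CH:7]=[C:9](\C(F)(F)F)[CH:8]=[C:3]=O`. Which groups sit on or next to the reacting atoms? C7 carries a trimethylsilyl group and one hydrogen, and it is a stereocentre. C9, its neighbour in the ring, carries a trifluoromethyl group. C3 is the carbonyl carbon, and C8, which stands between C3 and C9, carries one hydrogen. Now count the ring: C3, C7, C9 and C8 close a ring of four atoms, so you are looking at a cyclobutenone, with its carbon-carbon double bond between C8 and C9.

What stands on the right? The product, `C[Si](C)(C)/[CH:7]=[C:9](/[CH:8]=[C:3]=O)C(F)(F)F`, has no ring at all: it is an open chain that ends in a ketene. Both sides have the same formula, so this is one molecule reorganising itself, with no atom added or lost. Which bonds must change? As drawn, one bond breaks, C3-C7, and none forms. C3-C8 rises to a double bond, C9-C7 rises to a double bond, and C8-C9 drops to a single bond.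

Now follow the atoms one at a time. C7 has four single bonds in the reactant; in the product it holds the trimethylsilyl group and its hydrogen and is doubly bonded to C9, and the stereocentre is gone. C3 keeps its oxygen and has two double bonds in the product, one to oxygen and one to C8: that is your ketene unit. Across the C9-C7 double bond of the product as drawn, the trimethylsilyl group stands on the same side as the trifluoromethyl group, and the ketene arm on C9 stands opposite it.

How high is the barrier to this opening? Each number in a solvent rests on single points at the gas-phase geometries, in electronic energy at B3LYP-D3(BJ)/def2-SVP, and is set against the gas phase; the barrier is counted from the minimum at the reactant end of the path; up to 0.5 kcal/mol counts as about the same. The path runs from the cyclobutenone to the open ketene through one saddle point. The calculation gives this ring opening a barrier of 25.5 kcal/mol in the gas phase. For acetonitrile, the conductor-like model raises the barrier by 1.2 kcal/mol; SMD raises it by 1.4 kcal/mol. For toluene, the conductor-like model raises the barrier by 0.7 kcal/mol; SMD raises it by 0.8 kcal/mol. Acetonitrile and toluene leave the barrier about where the other does, 0.5 kcal/mol apart, both in the conductor-like model. The structures at the two ends remain the ones you have just read, the cyclobutenone on one side and the open ketene on the other. By charge is meant the IAO charge. The labelled atoms are C3, C7, C8 and C9, the ring carbons of the drawn reactant: C3-C7 breaks, C3-C8 and C9-C7 rise to double bonds, and C8-C9 drops to a single bond. Signs aside, the labelled atoms bear 0.18 e more charge at the transition state than at the reactant end of the path. In every 100 steps computed alike whose labelled atoms bear over 0.10 e more charge, signs aside, at the transition state, acetonitrile in the conductor-like model lowers the barrier in 64, raises it in 16 and leaves it about the same in 20: this step belongs to the 16 with the higher barrier; in SMD acetonitrile raises this step's barrier.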